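`C[N:6]([SiH3:1])[C:7](c1cc(F)cc(F)c1)=[O:8]`

On N6 sit a methyl group and the silyl group built on Si1, and next to it C7 carries O8 and a phenyl ring with fluorine on both meta positions: `C[N:6]([SiH3:1])[C:7](c1cc(F)cc(F)c1)=[O:8]>>C/[N:6]=[C:7](\c1cc(F)cc(F)c1)[O:8][SiH3:1]`. The step drawn here, read from left to right, is a 1,3-shift of a silyl group from nitrogen to oxygen.

The left-hand molecule is an amide of a difluorobenzoic acid. Its nitrogen has no hydrogen: its three bonds go to the methyl carbon, to Si1 and to C7. C7 is the carbonyl carbon, double-bonded to O8, and O8 has no other partner. The right-hand molecule is a silyl imidate, an isomer of the left-hand one. Here O8 has two partners, C7 and Si1, and N6 has two as well, the methyl carbon and C7. Si1-O8 is the new bond on the product side. Si1-N6 breaks, and Si1 passes from N6 to O8. N6-C7 rises to a double bond, and C7-O8 drops to a single bond. The silicon carries three hydrogens, and its fourth partner is N6 on the left and O8 on the right.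

One set of geometries, optimised at B3LYP-D3(BJ)/def2-SVP, serves both levels; a reaction energy is the difference between the reactant and the product, each at its lowest located minimum; the energies are electronic, in the gas phase. This step's reaction energy is 4.6 kcal/mol at B3LYP-D3(BJ)/def2-SVP and 3.0 kcal/mol at ωB97M-V/def2-TZVP: a shift of -1.6 kcal/mol. Among the 198 steps counted for this class, the median shift is -1.7 kcal/mol and eight of ten fall between -2.9 kcal/mol and -1.3 kcal/mol; among those counted, this step lies inside that span. With a further step of this class in hand, the estimate of the reaction energy at ωB97M-V/def2-TZVP is the value at B3LYP-D3(BJ)/def2-SVP less 1.7 kcal/mol; the margin is 1.2 kcal/mol, that span's farthest reach from its median; the margin is on the shift between the two levels alone, not on how accurate either level is. Worked on this step, 4.6 kcal/mol less 1.7 kcal/mol makes 2.9 kcal/mol; the calculation at ωB97M-V/def2-TZVP has 3.0 kcal/mol, a gap of 0.1 kcal/mol, inside the margin.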